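What do the drawn structures say before any energy is asked for? The reactant `C[C:9](=[O:1])/[C:4](C)=[C:2](\C)N` is an open chain. The carbonyl carbon C9 carries a methyl group and the oxygen O1. Its neighbour C4 carries a methyl group and is drawn with a double bond to C2. C2 in turn holds a methyl group and an amino group. The product `C[C:9]1=[C:4](C)[C@@:2](C)(N)[O:1]1` has the same atoms in a ring, and C2 now bears four different partners: its methyl group, its amino group, C4 and O1.

Which bonds have to change to get from one drawing to the other? C2-O1 forms. C4-C2 drops to a single bond. C9-C4 rises to a double bond. C9-O1 drops to a single bond. At the saddle point the reacting atoms O1, C9, C4 and C2 form a ring of four atoms.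

How high is the climb to that saddle point, and where does the ring product lie against the open chain? A number answers this only once its terms are fixed: energies are given in electronic energy at B3LYP-D3(BJ)/def2-SVP in the gas phase, unless something else is named, and a barrier is counted from the minimum at the reactant end of the path. For the climb, the calculation gives a barrier of 34.1 kcal/mol in electronic energy above the minimum at the reactant end of the path at B3LYP-D3(BJ)/def2-SVP in the gas phase. For the ends of the path, it gives a reaction energy of 26.0 kcal/mol in electronic energy between the minima at the two ends of the path at B3LYP-D3(BJ)/def2-SVP in the gas phase.

A sceptic asks next how much of this belongs to the molecule and how much to the method. The structures stay as they were found, and only the method that evaluates them is exchanged. What happens with the same functional and the same basis set, the dispersion correction left off? The calculation gives a barrier of 33.7 kcal/mol in electronic energy above the minimum at the reactant end of the path at B3LYP/def2-SVP//B3LYP-D3(BJ)/def2-SVP in the gas phase. Set against the starting value, going from B3LYP-D3(BJ)/def2-SVP to B3LYP/def2-SVP//B3LYP-D3(BJ)/def2-SVP, in electronic energy in the gas phase, moves the barrier, counted from the minimum at the reactant end of the path, by 0.4 kcal/mol, which counts as about the same. The ends of the path are then separated by a reaction energy of 24.6 kcal/mol in electronic energy between the minima at the two ends of the path at B3LYP/def2-SVP//B3LYP-D3(BJ)/def2-SVP in the gas phase.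

What does another functional with another basis set return? Here the calculation gives a barrier of 36.4 kcal/mol in electronic energy above the minimum at the reactant end of the path at M06-2X/def2-TZVP//B3LYP-D3(BJ)/def2-SVP in the gas phase. As for the shift, going from B3LYP-D3(BJ)/def2-SVP to M06-2X/def2-TZVP//B3LYP-D3(BJ)/def2-SVP, in electronic energy in the gas phase, raises the barrier, counted from the minimum at the reactant end of the path, by 2.2 kcal/mol. The calculation also gives a reaction energy of 22.6 kcal/mol in electronic energy between the minima at the two ends of the path at M06-2X/def2-TZVP//B3LYP-D3(BJ)/def2-SVP in the gas phase.

One functional remains, with the basis set of the level just seen. Where does it put the product? The calculation gives a reaction energy of 21.2 kcal/mol in electronic energy between the minima at the two ends of the path at ωB97M-V/def2-TZVP//B3LYP-D3(BJ)/def2-SVP in the gas phase. And the climb? It comes out as a barrier of 33.2 kcal/mol in electronic energy above the minimum at the reactant end of the path at ωB97M-V/def2-TZVP//B3LYP-D3(BJ)/def2-SVP in the gas phase. Against the geometry's own level, going from B3LYP-D3(BJ)/def2-SVP to ωB97M-V/def2-TZVP//B3LYP-D3(BJ)/def2-SVP, in electronic energy in the gas phase, moves the barrier, counted from the minimum at the reactant end of the path, by 0.9 kcal/mol, which counts as about the same.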